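`C[C@H:7]1[CH:4]=[C:1](C=O)[CH2:5][C:6]1=[O:9]`

Student: What does changing the formyl group on C1 to a trimethylsilyl group do to the loss of carbon monoxide from this ring?

Tutor: At the transition state, where does a group on C1 show up: in C5-C6, in C7-C6, or in both? Start from the structures. The formyl member is `C[C@H]1C=C(C=O)CC1=O`, a ketone with a ring of five atoms, and the trimethylsilyl member is `C[C@H]1C=C([Si](C)(C)C)CC1=O`. With labels, the step of the formyl member is `C[C@H:7]1[CH:4]=[C:1](C=O)[CH2:5][C:6]1=[O:9]>>C/[CH:7]=[CH:4]/[C:1](C=O)=[CH2:5].[C-:6]#[O+:9]`. C6 leaves with O9 as carbon monoxide. C7-C6 and C5-C6 break, C7-C4 and C1-C5 rise to double bonds, C6-O9 rises to a triple bond, and C4-C1 drops to a single bond. The group stands on C1. Neither of the two breaking bonds ends on C1: it is bonded directly to C5, an end of C5-C6, and C4 stands between C1 and C7.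

What does the swap do to the barrier? For the energies, unless something else is named, an energy here is an electronic energy at ωB97M-V/def2-TZVP on geometries from B3LYP-D3(BJ)/def2-SVP in the gas phase, and a barrier is counted from the reactant at its lowest located minimum. In the calculation, from the formyl member to the trimethylsilyl member the barrier in electronic energy above the reactant at its lowest located minimum at ωB97M-V/def2-TZVP//B3LYP-D3(BJ)/def2-SVP in the gas phase goes up by 1.6 kcal/mol, from 52.9 kcal/mol to 54.5 kcal/mol.

Now the two transition states, one bond at a time. The bond orders are of Wiberg's kind, in the IAO basis, at B3LYP-D3(BJ)/def2-SVP. Begin with the bond at C5, beside the carbon that bears the group. Here, C5-C6 at the transition state of the formyl member, 1.93 Å, is shorter than that bond at the transition state of the trimethylsilyl member, 2.08 Å, and the share of its change in bond order that C5-C6 has made at the transition state of the trimethylsilyl member, 56%, is larger than that at the transition state of the formyl member, 47%. Then cross the ring to the bond at C7. There, C7-C6 at the transition state of the formyl member, 2.36 Å, is longer than that bond at the transition state of the trimethylsilyl member, 2.18 Å, and the share of its change in bond order that C7-C6 has made at the transition state of the trimethylsilyl member, 61%, is smaller than that at the transition state of the formyl member, 71%.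

Each member also has its own two bonds to compare. At the transition state of the formyl member, C7-C6 is further along than C5-C6. Turning to the other member, C7-C6 at the transition state of the trimethylsilyl member, 2.18 Å, is longer than C5-C6, 2.08 Å. Along the path, the transition state is central in both members.

Where does the step end? The reaction energy in electronic energy between the separate, relaxed molecules of the two sides at ωB97M-V/def2-TZVP//B3LYP-D3(BJ)/def2-SVP in the gas phase for the formyl member, 24.5 kcal/mol, and that for the trimethylsilyl member, 25.3 kcal/mol, are about the same.

And the distances at the transition state, how do they go with the barrier?

In this pair the lower barrier in electronic energy above the reactant at its lowest located minimum at ωB97M-V/def2-TZVP//B3LYP-D3(BJ)/def2-SVP in the gas phase goes with the longer C7-C6 distance at the transition state.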